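`Cl[C:9](/[CH:4]=[CH:2]\[CH:8]=[CH2:7])=[CH2:5]>>Cl[C:9]1=[CH:4][CH:2]=[CH:8][CH2:7][CH2:5]1`

`FC(F)(F)[C:9](/[CH:4]=[CH:2]\[CH:8]=[CH2:7])=[CH2:5]>>FC(F)(F)[C:9]1=[CH:4][CH:2]=[CH:8][CH2:7][CH2:5]1`

The pair shown is made of two reactions of a single class: from left to right as drawn, a 6 pi electrocyclic ring closure each time.

A single group separates the two reactions: the chloro member carries a chlorine atom where the trifluoromethyl member carries a trifluoromethyl group. On the left-hand side of each reaction stands an open chain of six carbon atoms with three double bonds, and each end of the chain is a methylene group. On the right-hand side of each stands a six-membered ring with two double bonds.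

The bond changes are the same in both members. C7 and C5, the two chain ends, have no bond between them on the left-hand side; C7-C5 forms and closes the ring. C7-C8, C2-C4 and C9-C5 each drop to a single bond, and C8-C2 and C4-C9 each rise to a double bond.

The changed group stands on C9 on both sides, and C9 is itself an atom whose bonds change. On the left-hand side C9 is an end of the double bond to C5; on the right-hand side it is an end of the double bond to C4. C9 is also next to C5, one of the two atoms of the new bond C7-C5.

The four numbers rest on the structures optimised at B3LYP-D3(BJ)/def2-SVP; either member's reaction energy is a difference between the reactant and the product, each at its lowest located minimum: right-hand side less left-hand side; what is compared throughout is the electronic reaction energy in the gas phase; a difference of 1.0 kcal/mol or less is too close to call; above that, the lower reaction energy is the more negative or less positive one.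

The reaction energies at M06-2X/def2-TZVP are -22.4 kcal/mol (the chloro member) and -24.0 kcal/mol (the trifluoromethyl member): the trifluoromethyl member is lower in reaction energy by 1.6 kcal/mol.

At ωB97M-V/def2-TZVP the reaction energy of the chloro member is -24.0 kcal/mol and that of the trifluoromethyl member -25.9 kcal/mol; the two differ by 1.9 kcal/mol, with the trifluoromethyl member the lower.

Run the trifluoromethyl member's reaction forwards and the chloro member's backwards, on paper: the energy of that exchange is the trifluoromethyl member's reaction energy less the chloro member's.

Between M06-2X/def2-TZVP and ωB97M-V/def2-TZVP the shifts in reaction energy are -1.6 kcal/mol for the chloro member, -1.9 kcal/mol for the trifluoromethyl member; the difference was -1.6 kcal/mol and becomes -1.9 kcal/mol: a change of 0.3 kcal/mol.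

From 88 reactions of this class 108 pairs were formed and counted: a pair's difference changes by a median of 0.3 kcal/mol, against 1.6 kcal/mol for a reaction energy alone, both as sizes; in eight pairs out of ten the change is 0.5 kcal/mol or less; a lower member can be named at M06-2X/def2-TZVP in 57 pairs: at ωB97M-V/def2-TZVP the same member is lower in 46, the other in none, and the call is too close in 11; this pair is part of that count.

For a pair of the class that was not counted, take the difference at ωB97M-V/def2-TZVP to be its value at M06-2X/def2-TZVP: within 0.5 kcal/mol of that value eight times out of ten; the lower member stays the lower in 46 of 57 pairs that can be ranked; for a single reaction energy the median shift is 1.6 kcal/mol, two times the difference's 0.3 kcal/mol or more; what is measured is the change of level, not the error of either level.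

Carried over unchanged, this pair's difference would be off by 0.3 kcal/mol, within the 0.5 kcal/mol allowed; and the trifluoromethyl member keeps the lower reaction energy from M06-2X/def2-TZVP to ωB97M-V/def2-TZVP.

How often such an estimate holds was counted on some computed cases of the class; for further cases it may hold less often.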